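Bonds to make and break, by atom label, in the step I want to remember: `O=[N+]([O-])c1ccc(/[C:9]([CH:4]=[CH2:1])=[CH:5]/[CH:6]=[C:8]=O)cc1>>O=[N+]([O-])c1ccc([C:9]2=[CH:4][CH2:1][C:8](=O)[CH:6]=[CH:5]2)cc1`. The step drawn here, read from left to right, is a six-electron ring closure of a dienylketene to a cyclohexa-2,4-dienone.

Start with the tally. C8-C1 forms, and it is the one new bond of the step. No atom leaves and no bond breaks outright; the open chain joins its own two ends. Around that chain the double bonds trade places. C4-C1 drops to a single bond. C5-C9 drops to a single bond. C8-C6 drops to a single bond. C9-C4 rises to a double bond. C6-C5 rises to a double bond. So the chain goes in with three carbon-carbon double bonds and comes out with two, plus the new single bond.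

Now the reactant, read along the chain. C1 is a terminal methylene, double-bonded to C4. C4 carries one hydrogen and is joined to C9 by a single bond. C9 is double-bonded to C5, C5 is singly bonded to C6, and C6 is double-bonded to C8. C8 is double-bonded to oxygen as well, and that end of the chain is the ketene.

What sits on these atoms? C1 bears two hydrogens and C8 bears none, just the oxygen, so the two atoms of the new bond are a methylene end and a ketene carbon. C4, C5 and C6 each bear one hydrogen. C9 is the one chain carbon with a substituent: an aryl group, a benzene ring with a nitro group at the position opposite the chain. That aryl group stands on neither atom of the new bond. Its carbon C9 is the neighbour of C4, one atom in from the methylene end.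

The product is a ring of six carbons. Going round, the atoms are C9, C4, C1, C8, C6 and C5. C8 is now a ring ketone carbon, still double-bonded to its oxygen, and C1 is a ring methylene between C8 and C4. The aryl group stays on C9, opposite C8 in the ring, and its nitro group stays as drawn.

Energies are electronic, at B3LYP-D3(BJ)/def2-SVP in the gas phase, counted from the minimum at the reactant end of the path; how far a bond has come means the share made of its change in Wiberg bond order between the path's two ends. 6.9 kcal/mol up to the saddle point, -27.2 kcal/mol from end to end of the path. At the saddle point C8-C1 measures 2.19 Å (bond order 0.29). The forming bond has come 28% of its way at the saddle point; the 94 steps of its class computed alike show a median of 28%, eight of ten between 25% and 29%: this step lies at that median. Up to a reaction energy of -28.2 kcal/mol, their median, these steps make up the more downhill half, with saddle points at a median of 27%; the other half at 28%: within a point of each other: in this class the two halves do not part; this step is of the less downhill half. Its class beside two others computed alike, in the order of their median reaction energies; each gives that median and the median of how far the bonds have come at the saddle points: 149 steps of the kind a 1,3-dipolar cycloaddition of a nitrile imine to an alkyne: -107.9 kcal/mol, 15%; this step's own class, 94 steps: -28.2 kcal/mol, 28%; 73 steps of the kind a 1,5-shift of an acyl group between the two oxygens of an enol ester of a 1,3-dicarbonyl compound: +0.3 kcal/mol, 50%. Eight of ten or more of the steps of this step's class keep within 3 points of its median; allow for as much on a next step of the class.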